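`C[O:5][C:2]Cc1ccccc1Cl.C[SiH3:1]`

Start with the bonds that have to be made and broken, and you will find them among C2, Si1 and H1 in the reaction as drawn: `C[O:5][C:2]Cc1ccccc1Cl.C[SiH3:1]>>C[O:5][C@H:2](Cc1ccccc1Cl)[SiH2:1]C`. As drawn, from left to right, this step is an insertion of a singlet carbene into the Si-H bond of a hydrosilane.

Which two molecules stand on the left? One is `C[O:5][C:2]Cc1ccccc1Cl`, whose carbon C2 has two bonds as drawn: one to O5 of a methoxy group, the other to a methylene carbon attached to a benzene ring. That ring carries a chlorine on the ring carbon next to the one bearing the methylene group. The other molecule is methylsilane, `C[SiH3:1]`, with a methyl group and three hydrogens on Si1; H1 is one of those hydrogens. And on the right? You see a single molecule, `C[O:5][C@H:2](Cc1ccccc1Cl)[SiH2:1]C`. What is new there? C2-Si1 forms, and C2-H1 forms. What is gone? Si1-H1 breaks, and H1 passes from Si1 to C2. Count the groups on C2 in the product and you reach four different ones: the methoxy group, the chlorobenzyl group, H1 and the methylsilyl group through Si1. The drawing gives C2 one definite configuration.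

Each reaction energy is taken between the separate, relaxed molecules of the two sides; the two levels differ in how the energy is computed, not in the structures: the geometries are those of B3LYP-D3(BJ)/def2-SVP; electronic energies in the gas phase are used throughout. This step's reaction energy reads -75.8 kcal/mol at B3LYP-D3(BJ)/def2-SVP and -71.9 kcal/mol at B3LYP-D3(BJ)/def2-TZVP, a shift of +3.9 kcal/mol. For this class (39 counted steps), the median shift is +4.1 kcal/mol, with eight of ten between +3.0 kcal/mol and +4.9 kcal/mol; among those counted, this step lies inside that span. For a further step in this class, the reaction energy at B3LYP-D3(BJ)/def2-TZVP is estimated as the one at B3LYP-D3(BJ)/def2-SVP plus 4.1 kcal/mol, with a margin of 1.1 kcal/mol, that span's farthest reach from its median; it is the shift's spread that the margin measures: how near either level comes to the true value is another matter. Worked on this step, -75.8 kcal/mol plus 4.1 kcal/mol makes -71.7 kcal/mol, where B3LYP-D3(BJ)/def2-TZVP gives -71.9 kcal/mol; the two values lie 0.2 kcal/mol apart, inside the margin.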